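Problem. Take the rearrangement `C=[C:9]1C[N:6]1[C:2](C)(C)[OH:5]>>C=[C:9](C[N:6]=[C:2](C)C)[OH:5]`, in which a hydroxyl group changes its carbon and a three-membered ring opens. How high is the barrier, and where does the transition state sit between the two sides? For the convention, the level is B3LYP-D3/TZVP in the gas phase and the energies are given in electronic energy, unless something else is named; a barrier is counted from the reactant as the data set optimised it on its own. The energies are the RGD1 data set's own, at B3LYP-D3/TZVP; the set assigned the saddle point to this reaction with a trained classifier and reports no path followed from it at a DFT level; bond orders and charges are ours, at B3LYP-D3(BJ)/def2-SVP on the data set's geometries. The data set lists this step in the opposite direction: the side told here as the reactant is the one that it lists as the product, and the barrier told here is counted from the data set's own energies of the saddle point and of that side.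

Solution. I read the structures before anything else. The reactant `C=[C:9]1C[N:6]1[C:2](C)(C)[OH:5]` is a three-membered ring made of N6, C9 and a methylene carbon. C9 also carries an exocyclic methylene group. N6 bears C2, and C2 holds two methyl groups and the hydroxyl oxygen O5. The product `C=[C:9]([OH:5])C[N:6]=[C:2](C)C` is an open chain. In it O5 sits on C9, beside the terminal methylene group, and N6 is doubly bonded to C2.

Setting the two pictures side by side gives the list of bonds. C9-N6 breaks, which opens the ring. C2-O5 breaks. C9-O5 forms. C2-N6 rises to a double bond. The hydrogen on O5 stays on O5 on both sides. The four reacting atoms O5, C2, N6 and C9 make a ring of four atoms at the saddle point.

What would one guess from the structures alone? The forecaster reasoned that opening the small ring and building a strong carbon-nitrogen double bond should help the step. It thought that the two methyl groups would support positive character on C2, and that the nitrogen lone pair would push toward C2 as the oxygen departs. Against this, the forecaster argued that a four-centre arrangement should give poor orbital overlap. It expected both bonds at C9, the breaking one and the forming one, to be partly made at equal stretched lengths.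

Now the height. The calculation gives a 60.8 kcal/mol barrier in electronic energy at B3LYP-D3/TZVP in the gas phase (above the reactant as the data set optimised it on its own). On the barrier: the blind forecast of 37.0 kcal/mol for the barrier in electronic energy at B3LYP-D3/TZVP in the gas phase (above the reactant as the data set optimised it on its own) came out 23.8 kcal/mol too low. For the balance between the two sides the calculation gives a -25.0 kcal/mol reaction energy in electronic energy at B3LYP-D3/TZVP in the gas phase (between the molecules of the two sides, each as the data set optimised it on its own). The way back has a reverse barrier in electronic energy at B3LYP-D3/TZVP in the gas phase (above the product as the data set optimised it on its own) that comes to 85.8 kcal/mol.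

Next the geometry of the four-membered ring. The calculation puts C9-N6 at 1.96 Å and C2-O5 at 1.56 Å and C9-O5 at 1.87 Å at the transition state. On the ring bond: the forecast of 2.05 Å for C9-N6 came out 0.09 Å too long, which counts as a hit. On the new carbon-oxygen contact: the forecast of 2.05 Å for C9-O5 came out 0.18 Å too long. For the two bonds to oxygen, C9-O5 at the transition state, 1.87 Å, is longer than C2-O5, 1.56 Å.

Then how much of each bond is there. A note to myself on definitions: the bond orders are of Wiberg's kind, in the IAO basis and the charges are IAO charges, at B3LYP-D3(BJ)/def2-SVP on the data set's geometries. The calculation finds C9-N6 with a bond order of 0.46 at the transition state, C9-O5 with a bond order of 0.42 and C2-O5 with a bond order of 0.73. The bond that becomes the imine double bond appears as C2-N6 with a bond order of 1.13. As shares of the whole change: C9-N6 stands at 58% of its change in bond order, C9-O5 stands at 39% of its change in bond order, and C2-O5 stands at 23% of its change in bond order. Averaged, the three forming and breaking bonds have made 40% of their change in bond order on average.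

The forecaster pictured charge separating between C2 and the oxygen, so the charges are worth writing down. The calculation gives 0.32 e on C2 and -0.45 e on O5. The other two ring atoms carry -0.47 e on N6 and 0.20 e on C9.

That leaves the position of the saddle point: the transition state is central.

Answer: a barrier of 60.8 kcal/mol in electronic energy at B3LYP-D3/TZVP in the gas phase (above the reactant as the data set optimised it on its own); a central transition state.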